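Notes for later, reading the drawing before anything else: `ClC=[C:8]=[O:5].O=[C:4]=[CH:9]Br>>O=[C:4]1[O:5]/[C:8](=C\Cl)[C@@H:9]1Br`. On the left stands chloroketene, `ClC=[C:8]=[O:5]`. C8 is its central ketene carbon, double-bonded to O5 on one side and, on the other, to a carbon that carries a chlorine and a hydrogen. So the chlorine sits next to C8, one atom away, and O5 carries nothing beyond its bond to C8. On the right stands bromoketene, `O=[C:4]=[CH:9]Br`. C4 is its central ketene carbon, double-bonded to an unlabelled oxygen and to C9. C9 is the end carbon, and it carries the bromine and a hydrogen directly. So the bromine sits on a reacting atom, and C4 has that bromine one atom away. The product is `O=[C:4]1[O:5]/[C:8](=C\Cl)[C@@H:9]1Br`. The step drawn here, read from left to right, is a [2+2] cycloaddition of two ketenes to a 4-alkylidene beta-lactone (the diketene type).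

Now the bonds. The reacting atoms are C4, O5, C8 and C9, two from each partner. Two bonds form. C9-C8 forms between the bromine-bearing end carbon of one ketene and the central carbon of the other. C4-O5 forms between the central carbon of the bromoketene and the oxygen of the chloroketene. No bond breaks outright. C9-C4 drops to a single bond, which uses up the carbon-carbon double bond of the bromoketene. C8-O5 drops to a single bond, which uses up the carbon-oxygen double bond of the chloroketene. Each partner thus gives up one double bond and keeps the other.

The drawn product has a four-membered ring running C4, O5, C8, C9 and back to C4. C4 keeps its double bond to the unlabelled oxygen, so it is the lactone carbonyl carbon. O5 is the ring oxygen, linking C4 and C8. C8 keeps its double bond to the carbon bearing the chlorine, and that double bond lies outside the ring. C9 is a stereocentre carrying the bromine, a hydrogen, and ring bonds to C4 and C8. So the bromine ends up on a ring carbon and the chlorine on a carbon outside the ring. How far have C9-C8 and C4-O5 come at the saddle point?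

At B3LYP-D3(BJ)/def2-SVP in the gas phase: electronic energies, counted from the complex of the two partners; a bond's progress is the share made of its change in Wiberg bond order between the path's two ends. 15.4 kcal/mol is the barrier, -31.7 kcal/mol the reaction energy. The saddle point in numbers: C9-C8 1.76 Å (bond order 0.58) and C4-O5 2.67 Å (bond order 0.09). There the two forming bonds have come 33% of their way on the mean; in its class, 251 steps computed alike, the median is 33% and eight of ten lie between 26% and 44%: this step lies inside that span. These steps split at their median reaction energy, -30.8 kcal/mol: the more downhill half has its saddle points at a median of 28%, the other half at 39%: in this class the bonds have come less far at the saddle points of the more downhill steps; this step is of the more downhill half. Three classes, computed alike and ordered by their median reaction energies, each with that median and, behind it, the median of how far the bonds have come at its saddle points: a diimide reduction of an alkyne, 67 steps: -89.5 kcal/mol, 15%; this step's class, 251 steps: -30.8 kcal/mol, 33%; an azide-tetrazole ring closure, 382 steps: +0.9 kcal/mol, 36%. Over the steps of this step's class the bond in C9-C8's place is the further along at the saddle point in 97 of every 100, the one in C4-O5's place in 0; in 3 the two are level or no call can be made; in this step C9-C8 is the further along. On a next step of this step's class allow for 11 points to either side of the class's median: eight of ten or more of its steps lie within that; less far the more downhill that next step is. At the more reliable ωB97M-V/def2-TZVP the median reaction energy for the azide-tetrazole ring closure would be about -5 kcal/mol in place of +0.9 kcal/mol, so over half of the steps counted for it are downhill, not uphill.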